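Student: How high is the barrier for the step `COC(=O)[C:5]1=[C:4](c2ncco2)[N:2](C)[C:8](=[O:10])[C:6]1=[O:1]>>COC(=O)[C:5](/[C:4](c1ncco1)=[N:2]/C)=[C:6]=[O:1].[C-:8]#[O+:10]`, and what does its transition state look like?

Tutor: Looking at the drawing alone, the forecaster thought of C8-C6 as the weakest bond in the ring, since both of its carbons were electron-poor. The step drawn here, read from left to right, is a loss of carbon monoxide from a pyrrole-2,3-dione to an imidoylketene.

Let us read the drawing atom by atom. The starting molecule holds a five-membered ring. Going round it, one meets N2, C4, C5, C6 and C8, with carbonyl groups at C6 and C8. N2 carries a methyl group, C4 carries the oxazole and C5 carries the ester group. C8 leaves with O10 as carbon monoxide, so two ring bonds break, N2-C8 and C8-C6. What stays behind is an open chain. N2-C4 rises to a double bond, C5-C4 drops to a single bond, and C6-C5 rises to a double bond, while C8-O10 rises to a triple bond in the departing carbon monoxide. That leaves an imine between C4 and N2 and a ketene along C5 and C6.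

Now back to the reasoning. The forecaster reasoned that no donor supported C8-C6, and it pictured that bond as already long at the saddle point. The forecaster judged N2-C8 to be an amide bond stiffened by the lone pair of the methylated nitrogen, and it expected that bond to be only moderately stretched. The ester group on C5 and the oxazole on C4 should help the developing ketene and imine, and they should lower the barrier somewhat. The forecaster judged that the step would still need real heating. It expected a transition state roughly midway between ring and open chain.

With those expectations in place, we can go to the calculation one question at a time, beginning with the height of the climb. Barriers are counted from the minimum at the reactant end of the path; unless something else is named they are given in free energy (harmonic, 1 M), in the gas phase, at ωB97M-V/def2-TZVP//B3LYP-D3(BJ)/def2-SVP. In the calculation, keeping the structures of the saddle point and of the minima on both sides as B3LYP-D3(BJ)/def2-SVP gave them, the barrier in free energy (harmonic, 1 M) above the minimum at the reactant end of the path in the gas phase is 40.2 kcal/mol at B3LYP-D3(BJ)/def2-SVP, 38.7 kcal/mol at M06-2X/6-31G(d), 36.8 kcal/mol at M06-2X/def2-TZVP, 43.4 kcal/mol at PBE0-D3(BJ)/def2-TZVP and 37.0 kcal/mol at ωB97M-V/def2-TZVP. The blind forecast of 31.0 kcal/mol for the barrier in free energy (harmonic, 1 M) above the minimum at the reactant end of the path at ωB97M-V/def2-TZVP//B3LYP-D3(BJ)/def2-SVP in the gas phase came out 6.0 kcal/mol too low.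

The step as a whole comes with a reaction energy in free energy (harmonic, 1 M) between the minima at the two ends of the path at ωB97M-V/def2-TZVP//B3LYP-D3(BJ)/def2-SVP in the gas phase that comes to 16.5 kcal/mol. The path has a single stage.

Two continuum media come next. Taking toluene, going from the gas phase to the SMD (solvation model based on density) continuum model of toluene at B3LYP-D3(BJ)/def2-SVP, in electronic energy, raises the barrier, counted from the reactant at its lowest located minimum, by 4.2 kcal/mol. Taking acetonitrile, going from the gas phase to the SMD (solvation model based on density) continuum model of acetonitrile at B3LYP-D3(BJ)/def2-SVP, in electronic energy, raises the barrier, counted from the reactant at its lowest located minimum, by 6.3 kcal/mol.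

Now for the geometry of the two breaking bonds. The calculation begins from an N2-C8 distance of 1.40 Å at the reactant end of the path and reaches an N2-C8 distance of 2.10 Å at the transition state. The forecast of 1.72 Å for N2-C8 came out 0.38 Å too short. For the neighbouring bond, the path runs from a C8-C6 distance of 1.56 Å at the reactant end of the path to a C8-C6 distance of 2.24 Å at the transition state. The forecast of 2.05 Å for C8-C6 came out 0.19 Å too short.

Next comes the bonding at the saddle point. Bond orders are Wiberg bond orders in the IAO basis and charges are IAO charges, at B3LYP-D3(BJ)/def2-SVP. The bond order of N2-C8 at the transition state, 0.30, and that of C8-C6, 0.26, are about the same. Along the chain that remains, the optimised structure has N2-C4 with a bond order of 1.70 at the transition state, C5-C4 with a bond order of 1.08 and C6-C5 with a bond order of 1.42. The two carbon-oxygen bonds appear as C8-O10 with a bond order of 2.34 and C6-O1 with a bond order of 2.02.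

How far have the two breaking bonds come at that point? Counted along the whole change, N2-C8 stands at 73% of its change in bond order, and C8-C6 stands at 70% of its change in bond order. On average the two breaking bonds stand at 72% of their change in bond order. The blind forecast that the transition state would be central does not hold: this is a late transition state.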